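`N#C[c:9]1[cH:8][cH:7]o[cH:6]1.O=[N+]([O-])[CH:1]=[CH2:4]`

Two new bonds have to be made, C7-C4 and C6-C1, and nothing has to break. Around them, C8-C9 rises to a double bond, C7-C8 drops to a single bond, C9-C6 drops to a single bond and C4-C1 drops to a single bond. The whole step for the cyano member is `N#C[c:9]1[cH:8][cH:7]o[cH:6]1.O=[N+]([O-])[CH:1]=[CH2:4]>>N#C[C:9]1=[CH:8][C@@H:7]2O[C@H:6]1[C@H:1]([N+](=O)[O-])[CH2:4]2`. The ring partner there is `N#Cc1ccoc1`; in the methoxy member it is `COc1ccoc1`. The other partner in both is `C=C[N+](=O)[O-]`.

One thing is changed: the group on C9. C9 gains no new bond of its own. It stands next to C6, which does gain one, and it carries two of the bonds whose order changes. Three things have to be known. What does the swap do to the barrier? Does it touch C6-C1, the new bond next to the group, or C7-C4, the other new bond? And where does each step end?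

A barrier needs its terms fixed: energies are given in electronic energy at ωB97M-V/def2-TZVP//B3LYP-D3(BJ)/def2-SVP in the gas phase, unless something else is named, and a barrier is counted from the separated molecules. In the calculation, going from the cyano member to the methoxy member lowers the barrier in electronic energy above the separated molecules at ωB97M-V/def2-TZVP//B3LYP-D3(BJ)/def2-SVP in the gas phase by 6.6 kcal/mol, from 18.5 kcal/mol to 11.9 kcal/mol.

A barrier is one number, and it says nothing about the individual bonds. What has to be known next is how each bond stands at each transition state, and for that the measures need defining: charges are IAO charges and bond orders are Wiberg bond orders in the IAO basis, at B3LYP-D3(BJ)/def2-SVP.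

The group stands next to C6, so that atom is the place to look. What charge does it carry while C6-C1 is forming? The charge on C6 at the transition state of the cyano member, 0.08 e, is more positive than that at the transition state of the methoxy member, 0.05 e.

Do the two new bonds change evenly? The synchronicity at the transition state of the methoxy member, 0.65, is smaller than that at the transition state of the cyano member, 0.81. Which of them has come further in the methoxy member? At the transition state of the methoxy member, C7-C4 is further along than C6-C1.

What of the overall progress of the new bonds, and of the carbons at their ends? The two members are about the same in the mean share of their change in bond order that the two forming bonds have made, the charge on C7, the charge on C4 and the charge on C1, all at the transition state.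

Each product carries a six-membered carbon ring, bridged by the oxygen between C7 and C6. Where does each step end, measured from its separated molecules? The reaction energy in electronic energy between the separate, relaxed molecules of the two sides at ωB97M-V/def2-TZVP//B3LYP-D3(BJ)/def2-SVP in the gas phase for the methoxy member, -23.2 kcal/mol, is lower than that for the cyano member, -15.0 kcal/mol.

One doubt remains: how far do the barriers hang on the method behind them? The functional used for the geometries supplies its own pair, and the barrier in electronic energy above the separated molecules at B3LYP-D3(BJ)/def2-SVP in the gas phase for the cyano member, 14.2 kcal/mol, is higher than that for the methoxy member, 6.0 kcal/mol.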